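The ring in which the bonds change has five atoms, and the reaction as drawn shows which ones: `C1CC1[C:1]#[N+:7][O-:2].N#C[C:8]#[C:6]C#N>>N#C[c:8]1[c:1](C2CC2)[n:7][o:2][c:6]1C#N`. C1, N7 and O2 come from the left-hand molecule `[O-:2][N+:7]#[C:1]C1CC1`, where C1 also carries a cyclopropane ring, N7 a formal positive charge and O2 a formal negative charge. C8 and C6 are the two ends of the carbon-carbon triple bond in `N#C[C:8]#[C:6]C#N`, and each of them carries a cyano group. Two new bonds close the ring, C1-C8 and O2-C6. As drawn, from left to right, this step is a 1,3-dipolar cycloaddition of a nitrile oxide to an alkyne.

Anyone planning this reaction starts with one question: how high is the barrier? One saddle point can be quoted as several numbers, all of them correct. Which kind of energy stands behind a given number, and from which starting point is it counted?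

Unless something else is named, an energy here is an electronic energy at ωB97M-V/def2-TZVP on geometries from B3LYP-D3(BJ)/def2-SVP in the gas phase and a barrier is counted from the separated molecules. On that footing the step has a barrier of 7.9 kcal/mol at ωB97M-V/def2-TZVP//B3LYP-D3(BJ)/def2-SVP in the gas phase, in electronic energy, above the separated molecules.

Zero-point energy is the next thing to put in, and the step then shows a barrier of 8.5 kcal/mol at ωB97M-V/def2-TZVP//B3LYP-D3(BJ)/def2-SVP in the gas phase, in electronic energy with zero-point energy, above the separated molecules. The enthalpy of activation is the difference in enthalpy between the transition state and the starting molecules, the heat that has to go in at constant pressure to get there. This step carries a barrier of 7.9 kcal/mol at ωB97M-V/def2-TZVP//B3LYP-D3(BJ)/def2-SVP in the gas phase, in enthalpy, above the separated molecules.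

Free energy comes next, and the saddle point now stands at a barrier of 19.3 kcal/mol at ωB97M-V/def2-TZVP//B3LYP-D3(BJ)/def2-SVP in the gas phase, in free energy (harmonic, 1 atm), above the separated molecules. At B3LYP-D3(BJ)/def2-SVP in the gas phase, free energy (harmonic, 1 atm) in place of electronic energy raises the barrier, counted from the separated molecules, by 11.4 kcal/mol. The treatment of the low modes is the next setting, and it brings a barrier of 19.8 kcal/mol at ωB97M-V/def2-TZVP//B3LYP-D3(BJ)/def2-SVP in the gas phase, in free energy (low modes after Grimme, 1 atm), above the separated molecules. That leaves the standard state. With the harmonic treatment the step then has a barrier of 17.4 kcal/mol at ωB97M-V/def2-TZVP//B3LYP-D3(BJ)/def2-SVP in the gas phase, in free energy (harmonic, 1 M), above the separated molecules. With the low modes treated as before it has a barrier of 17.9 kcal/mol at ωB97M-V/def2-TZVP//B3LYP-D3(BJ)/def2-SVP in the gas phase, in free energy (low modes after Grimme, 1 M), above the separated molecules.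

So far every count has started from the separated molecules. The two molecules can also form a complex, and from that start the same saddle point stands at a barrier of 13.4 kcal/mol at ωB97M-V/def2-TZVP//B3LYP-D3(BJ)/def2-SVP in the gas phase, in electronic energy, above the complex of the two partners. In free energy, the same start shows a barrier of 14.8 kcal/mol at ωB97M-V/def2-TZVP//B3LYP-D3(BJ)/def2-SVP in the gas phase, in free energy (low modes after Grimme, 1 M), above the complex of the two partners. How far apart do these two zeros lie with the method behind the geometries? Counted from the complex of the two partners the barrier in electronic energy at B3LYP-D3(BJ)/def2-SVP in the gas phase is 7.2 kcal/mol higher than counted from the separated molecules. One caution: in a basis of this size each partner borrows the other's basis functions once the two are close, which lowers the complex and the transition state by a few kcal/mol against the separated molecules (basis-set superposition).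

Where does the step lead once the ring has closed? The path ends with a -69.3 kcal/mol reaction energy at B3LYP-D3(BJ)/def2-SVP in the gas phase, in electronic energy, between the minima at the two ends of the path. The calculation gives a -79.1 kcal/mol reaction energy at ωB97M-V/def2-TZVP//B3LYP-D3(BJ)/def2-SVP in the gas phase, in electronic energy, between the minima at the two ends of the path.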